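Let's begin with what you can read straight off the drawing: `COc1cccc(/[N:2]=[CH:1]/[O:6][c:3]2ccccc2)c1>>COc1cccc([N:2]([CH:1]=[O:6])[c:3]2ccccc2)c1`. What sits at the reacting atoms on the left? O6 carries an unsubstituted phenyl ring, attached through its ring carbon C3. N2 carries a second aromatic ring, a phenyl ring with a methoxy group meta to the nitrogen. Between these two atoms stands C1, which bears one hydrogen, with a double bond to N2 and a single bond to O6. As drawn, from left to right, this step is a Chapman rearrangement.

What, then, is each molecule? On the left you have an aryl formimidate, with the chain C3-O6-C1-N2 running from the unsubstituted ring to the nitrogen. On the right you have a formamide whose nitrogen carries two aromatic rings. The two molecules are isomers, so you can account for every atom by following the labels.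

Which bond is new on the product side? C3-N2 forms, which puts the unsubstituted phenyl ring on the nitrogen. Which bond is gone? C3-O6 breaks, and O6 ends up bonded to C1 alone. What happens between O6 and N2? As drawn, O6-C1 rises to a double bond, and C1-N2 drops to a single bond. What does C1 become? It is now the carbon of a formyl group on N2, and it still bears its one hydrogen.

In this class one molecule becomes another; each reaction energy is the difference between the reactant and the product, each at its lowest located minimum: what the product side has, less what the reactant side has; a single level serves throughout, B3LYP-D3(BJ)/def2-SVP in the gas phase, for geometries and harmonic frequencies too. This step has an electronic reaction energy of -18.2 kcal/mol; with zero-point energy it stands at -17.8 kcal/mol: a correction of +0.4 kcal/mol. Every vibration keeps some energy even at absolute zero, its zero-point energy; no molecule is gained or lost here, so the correction reflects stiffer or softer vibrations, not more or fewer of them. Across all classes, over 14,077 computed steps in which one molecule becomes another (none larger than 26 non-hydrogen atoms), around a median of 0.0 kcal/mol, four in five of the corrections lie from -0.9 kcal/mol to +1.8 kcal/mol; a step of an unknown class can go by its electronic reaction energy alone, give or take 1.8 kcal/mol. +0.6 kcal/mol is the median correction of 151 counted steps of this one class; four in five of them lie from +0.3 kcal/mol to +0.8 kcal/mol; the step told here stands inside that range. On a further step of the class the estimate of the reaction energy with zero-point energy is its electronic reaction energy plus 0.6 kcal/mol, give or take 0.3 kcal/mol, that range's farthest reach from its median; neither margin says how accurate a reaction energy is at this level: each measures the spread of the correction. On this step the coarser rule adds nothing: -18.2 kcal/mol against -17.8 kcal/mol computed, 0.4 kcal/mol apart, inside the coarser rule's margin of 1.8 kcal/mol. With the class known, -18.2 kcal/mol plus 0.6 kcal/mol comes to -17.6 kcal/mol, which leaves 0.2 kcal/mol to the computed -17.8 kcal/mol, inside the class's margin of 0.3 kcal/mol; of the two the class's rule lands nearer.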